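`C/[N:2]=[N+:5](\C)[N-:9]C(=O)C(F)(F)F.FC(F)[C:7]#[CH:4]>>C[N:2]1[N:5](C)[N:9](C(=O)C(F)(F)F)[CH:4]=[C:7]1C(F)F`

`C/[N:2]=[N+:5](\C)[N-:9]C1CC1.FC(F)[C:7]#[CH:4]>>C[N:2]1[N:5](C)[N:9](C2CC2)[CH:4]=[C:7]1C(F)F`

The two reactions shown share their class: either one, taken from left to right as drawn, is a 1,3-dipolar cycloaddition of an azimine to an alkyne.

The one change between the two structures sits on N9: a trifluoroacetyl group in the trifluoroacetyl member, a cyclopropyl group in the cyclopropyl member. On the left-hand side of each reaction stand two molecules. One is the open azimine chain of N2, N5 and N9, with a double bond from N2 to N5, a positive formal charge on N5, a negative one on N9, and a methyl group on N2 and on N5. The other is a terminal alkyne, with C4 carrying the hydrogen and C7 carrying a difluoromethyl group. On the right-hand side stands one molecule with no formal charges, built on a ring of five atoms: N2, N5, N9, C4 and C7. In both members the right-hand side has two bonds that the left-hand side lacks: N2-C7 forms and N9-C4 forms. N2-N5 drops to a single bond, and C7-C4 drops to a double bond. No link between atoms is gone from the drawing. The changed group is attached directly to N9 on each side, so it sits on an atom whose bonds change: the charged end of the chain on the left, the ring atom between N5 and C4 on the right. The atom touching N9 is the carbonyl carbon in the trifluoroacetyl member, with the trifluoromethyl end further off, and a carbon of the three-membered ring in the cyclopropyl member.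

For both members the reaction energy is taken between the separate, relaxed molecules of the two sides, right-hand side less left-hand side; the four reaction energies are electronic energies, computed for the gas phase; a difference of 1.0 kcal/mol or less is too close to call; above that, the lower reaction energy is the more negative or less positive one; reactants and products keep the structures optimised at B3LYP-D3(BJ)/def2-SVP, at whichever level their energy is computed.

The trifluoroacetyl member's reaction energy at B3LYP-D3(BJ)/def2-SVP amounts to -68.1 kcal/mol, the cyclopropyl member's to -60.0 kcal/mol; the two differ by 8.1 kcal/mol, with the trifluoroacetyl member the lower.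

The reaction energies at ωB97M-V/def2-TZVP are -64.2 kcal/mol (the trifluoroacetyl member) and -58.4 kcal/mol (the cyclopropyl member); the trifluoroacetyl member's reaction energy is the lower of the two, by 5.8 kcal/mol.

The cyclopropyl member's reaction energy less the trifluoroacetyl member's equals the energy of an exchange on paper, in which the cyclopropyl member's reaction runs forwards and the trifluoroacetyl member's backwards.

From B3LYP-D3(BJ)/def2-SVP to ωB97M-V/def2-TZVP, +3.9 kcal/mol is the shift of the trifluoroacetyl member's reaction energy and +1.6 kcal/mol that of the cyclopropyl member's: the difference goes from +8.1 kcal/mol to +5.8 kcal/mol, a change of 2.3 kcal/mol.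

The count for this class covers 570 pairs built from 377 reactions: by size, reaction energies shift by 1.6 kcal/mol in the median and differences change by 1.1 kcal/mol; eight in ten differences change by no more than 2.0 kcal/mol; of 447 pairs with a lower member at B3LYP-D3(BJ)/def2-SVP, that member is still the lower at ωB97M-V/def2-TZVP in 417, the other one in 1, and the call is too close in 29; this pair is part of that count.

If a further pair from the class is to be judged, take the difference as it stands at B3LYP-D3(BJ)/def2-SVP and use that value at ωB97M-V/def2-TZVP: eight pairs out of ten stay within 2.0 kcal/mol; the lower member stays the lower in 417 of 447 pairs that can be ranked; the 1.1 kcal/mol of a difference compares with 1.6 kcal/mol for a reaction energy on its own: larger, though not double; what is measured is the change of level, not the error of either level.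

This pair's own difference changes by 2.3 kcal/mol between the two settings, outside the rule's 2.0 kcal/mol; at B3LYP-D3(BJ)/def2-SVP as at ωB97M-V/def2-TZVP, the lower reaction energy belongs to the trifluoroacetyl member.

How often such an estimate holds was counted on some computed cases of the class; for further cases it may hold less often.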